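In `C1CC1[N+:6](=[CH2:8])[O-:2].N#C/[CH:3]=[CH:9]/C#N>>N#C[C@H:3]1[CH2:8][N:6](C2CC2)[O:2][C@@H:9]1C#N`, a cyclopropyl group sits on N6, and one cyano group sits on each of the alkene carbons C3 and C9.

The step drawn here, read from left to right, is a 1,3-dipolar cycloaddition of a nitrone to an alkene.

The left side holds two molecules. In the nitrone, N6 bears a formal positive charge and O2 a formal negative charge; N6 is double-bonded to C8 and single-bonded to O2, and C8 is a methylene end with two hydrogens. O2 carries nothing beyond N6. In the alkene, C3 and C9 are joined by a double bond, each carries one hydrogen, and the two cyano groups are drawn trans across that bond. The right side holds one molecule with no formal charges, a saturated five-membered ring that runs N6, O2, C9, C3, C8 and back to N6. Two new bonds stand in it: C8-C3 links the methylene end of the nitrone to one alkene carbon, and O2-C9 links the oxygen to the other. C8-N6 drops to a single bond, and C3-C9 drops to a single bond. No pair of atoms bonded on the left side stands unbonded on the right. C3 and C9 are stereocentres in the ring, each drawn with a defined configuration, and C8 is a ring methylene.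

By reaction energy is meant the difference between the separate, relaxed molecules of the two sides; the energies are electronic, in the gas phase; one set of geometries, optimised at B3LYP-D3(BJ)/def2-SVP, serves both levels.

At B3LYP-D3(BJ)/def2-SVP this step's reaction energy is -25.5 kcal/mol; at ωB97M-V/def2-TZVP it is -32.2 kcal/mol: a shift of -6.7 kcal/mol.

Among the 482 steps counted for this class, the same change of level shifts the reaction energy by -3.8 kcal/mol in the median, by -6.0 kcal/mol to -2.4 kcal/mol in eight of ten; among those counted, this step lies under that span.

On a further step of the class, the class's rule gives that step's reaction energy at ωB97M-V/def2-TZVP as the one at B3LYP-D3(BJ)/def2-SVP less 3.8 kcal/mol, give or take 2.2 kcal/mol, as far as that span reaches from the median; the margin tells how well the one level can stand in for the other in this class, not how accurate either is.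

On this step: -25.5 kcal/mol less 3.8 kcal/mol gives -29.3 kcal/mol; the value computed at ωB97M-V/def2-TZVP is -32.2 kcal/mol; the difference, 2.9 kcal/mol, is outside the margin.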